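`FC(F)(F)c1ccc([S@@:7]([CH2:2][CH3:1])=[O:5])cc1`

Sulfur S7 carries three groups: the oxygen O5, an aryl ring with a trifluoromethyl group para to sulfur, and an ethyl group bound through C2. The neighbouring carbon C1 holds H1, among others, and bears no further substituent. The step as drawn is `FC(F)(F)c1ccc([S@@:7]([CH2:2][CH3:1])=[O:5])cc1>>[CH2:1]=[CH2:2].FC(F)(F)c1ccc([S:7][OH:5])cc1`. The step drawn here, read from left to right, is a sulfoxide syn elimination. Comparing the two sides, the H1-O5 bond forms, the H1-C1 bond breaks, C2-S7 breaks, S7-O5 drops to a single bond and C1-C2 rises to a double bond. Ethylene leaves, and the sulfur keeps its aryl ring and now carries a hydroxyl group through O5.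

What can be foreseen from these structures alone? The forecaster reasoned that an ethyl group offers no substitution at C1 or C2 to stabilise the developing double bond. The forecaster argued that the trifluoromethyl group withdraws electron density and leaves O5 less basic, which should raise the barrier. This remote substituent should add only a little. For the energy of the whole step, the forecaster judged that the lost carbon-sulfur and carbon-hydrogen bonds would be roughly balanced by the new oxygen-hydrogen bond and carbon-carbon pi bond. That balance should still leave the products uphill of the reactant. The electron-poor aryl group was thought to destabilise the product a little more than the sulfoxide.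

What follows is electronic energy at ωB97M-V/def2-TZVP on geometries from B3LYP-D3(BJ)/def2-SVP in the gas phase wherever nothing else is named, with each barrier counted from the reactant at its lowest located minimum. The calculation finds a barrier in electronic energy above the reactant at its lowest located minimum at ωB97M-V/def2-TZVP//B3LYP-D3(BJ)/def2-SVP in the gas phase that comes to 35.4 kcal/mol. The blind forecast of 33.0 kcal/mol for the barrier in electronic energy above the reactant at its lowest located minimum at ωB97M-V/def2-TZVP//B3LYP-D3(BJ)/def2-SVP in the gas phase lies 2.4 kcal/mol under the calculated value.

The minimum at the reactant end of the path is a starting point of its own, and from it the count yields a barrier in electronic energy above the minimum at the reactant end of the path at ωB97M-V/def2-TZVP//B3LYP-D3(BJ)/def2-SVP in the gas phase that comes to 35.4 kcal/mol.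

The same structures can then be taken through other levels of theory. With the saddle point and the minima on both sides kept as optimised at B3LYP-D3(BJ)/def2-SVP, the barrier in electronic energy above the reactant at its lowest located minimum in the gas phase comes to 23.3 kcal/mol at B3LYP-D3(BJ)/def2-SVP, 30.1 kcal/mol at B3LYP-D3(BJ)/def2-TZVP, 31.2 kcal/mol at ωB97X-D/6-311+G(d,p) and 35.4 kcal/mol at ωB97M-V/def2-TZVP. Taking the geometry's own level as the reference, going from B3LYP-D3(BJ)/def2-SVP to B3LYP-D3(BJ)/def2-TZVP//B3LYP-D3(BJ)/def2-SVP, in electronic energy in the gas phase, raises the barrier, counted from the reactant at its lowest located minimum, by 6.8 kcal/mol. Likewise, going from B3LYP-D3(BJ)/def2-SVP to ωB97X-D/6-311+G(d,p)//B3LYP-D3(BJ)/def2-SVP, in electronic energy in the gas phase, raises the barrier, counted from the reactant at its lowest located minimum, by 7.9 kcal/mol.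

What remains is where the step leads. The path ends with a 14.1 kcal/mol reaction energy in electronic energy between the minima at the two ends of the path at ωB97M-V/def2-TZVP//B3LYP-D3(BJ)/def2-SVP in the gas phase. It also shows a 5.6 kcal/mol reaction energy in electronic energy between the minima at the two ends of the path at B3LYP-D3(BJ)/def2-SVP in the gas phase. The step further has a 20.0 kcal/mol reaction energy in electronic energy between the separate, relaxed molecules of the two sides at ωB97M-V/def2-TZVP//B3LYP-D3(BJ)/def2-SVP in the gas phase. The blind forecast of 12.0 kcal/mol for the reaction energy in electronic energy between the separate, relaxed molecules of the two sides at ωB97M-V/def2-TZVP//B3LYP-D3(BJ)/def2-SVP in the gas phase lies 8.0 kcal/mol under the calculated value.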